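Let's start with what the forecaster had on the desk: two structures, the list of bonds that change, and the question. It had no energy, no length and no charge, so every estimate you are about to hear came from looking at drawings. Partner A is `C[c:8]1[n:10][n:9][cH:2][n:4][n:6]1`, which bears C2, N4, N6, C8, N9 and N10, and partner B is `[CH2:5]=[C:11](C)C1CC1`, which bears C5 and C11. Partner A is a six-membered ring with four nitrogen atoms. C8 carries a methyl group and C2 carries a hydrogen. In partner B, C5 is a terminal methylene, while C11 carries a methyl group and a cyclopropyl group. The two new bonds are C8-C11 and C2-C5, the C11-C5 double bond becomes a single bond, and N6-N4 and N10-N9 are drawn as double bonds in the product.

What would you make of that? The forecaster pictured a cycloaddition with the ring as the diene and C2 and C8 as its termini. It reasoned that the ring would be electron-poor. It also reasoned that the two groups on C11 would push electron density into the double bond. Electrons should then flow from the alkene into the ring.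

Will both new bonds be equally far along? The forecaster thought not. It argued that the open methylene C5 would carry the nucleophilic character of the alkene. It reasoned that C11 must become a quaternary centre and must reach C8, a carbon with its own methyl group. Both arguments should favour attack through C5. So C2-C5 should be the shorter bond at the transition state, and C8-C11 should be considerably longer. The forecaster guessed a length for each of the two.

And the barrier? The forecaster expected the groups on C11 to help. It thought the methyl group on the ring would slightly reduce the electron deficiency of the ring, and it thought the approach at C8-C11 would cost some energy. It weighed these effects and guessed a barrier above the complex of the two partners. Finally, the forecaster concluded that the transition state should be central, with one bond advanced and the other still long.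

Now let's turn to the calculation, and begin with the overall shape of the reaction. The path has a single stage.

How long are the new bonds at the saddle point? The optimised structure has C8-C11 measuring 2.43 Å at the transition state. The forecast of 2.50 Å for C8-C11 is 0.07 Å longer than the calculated value and counts as a hit. Turn to the other end of the ring, and you find C2-C5 measuring 1.98 Å. The forecast of 2.20 Å for C2-C5 is 0.22 Å longer than the calculated value. For scale, take C8-C11 measuring 1.60 Å at the product end of the path and C2-C5 measuring 1.55 Å.

Lengths are one ruler, and bond orders are another. Charges are IAO charges and bond orders are Wiberg bond orders in the IAO basis, at B3LYP-D3(BJ)/def2-SVP. The saddle point carries a bond order of 0.24 for C8-C11 at the transition state and a bond order of 0.47 for C2-C5. How far have these bonds come? C8-C11 has covered 27% of the way to its product bond order, and C2-C5 has covered 49% of the way to its product bond order. Averaging the pair, the two forming bonds have made 38% of their change in bond order on average. The blind forecast that the transition state would be central does not hold: the transition state is early. The same structure has a synchronicity of 0.71 at the transition state.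

What is happening in the rest of the framework? The nitrogen pairs show a bond order of 1.59 for N6-N4 at the transition state and a bond order of 1.59 for N10-N9. At C8 you have a bond order of 1.26 for C8-N6 and a bond order of 1.26 for C8-N10. At C2 you have a bond order of 1.20 for N4-C2 and a bond order of 1.20 for N9-C2. The old alkene link stands at a bond order of 1.43 for C11-C5.

Next, look at the balance of charge between the two molecules. Partner A has taken up 0.19 e of charge at the transition state, and partner B has given up 0.19 e of charge at the transition state.

That brings us to the energies. Energies are given in electronic energy at ωB97M-V/def2-TZVP//B3LYP-D3(BJ)/def2-SVP in the gas phase, unless something else is named, and a barrier is counted from the complex of the two partners. Reaching the saddle point has a price for each molecule, so let's take them in turn. Partner A asks for 20.2 kcal/mol of electronic energy to distort partner A into its transition-state shape at B3LYP-D3(BJ)/def2-SVP in the gas phase. Partner B asks for 12.7 kcal/mol of electronic energy to distort partner B into its transition-state shape at B3LYP-D3(BJ)/def2-SVP in the gas phase. Against those two costs, the calculation sets an electronic interaction energy of -22.9 kcal/mol between the two distorted partners at the transition state at B3LYP-D3(BJ)/def2-SVP in the gas phase. For the whole step, you get a reaction energy in electronic energy between the minima at the two ends of the path at ωB97M-V/def2-TZVP//B3LYP-D3(BJ)/def2-SVP in the gas phase that comes to -16.7 kcal/mol.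

How high is the climb, then? Start with the figure from the smaller basis, a 10.1 kcal/mol barrier in electronic energy above the separated molecules at B3LYP-D3(BJ)/def2-SVP in the gas phase. The final figure for this step is a 21.3 kcal/mol barrier in electronic energy above the complex of the two partners at ωB97M-V/def2-TZVP//B3LYP-D3(BJ)/def2-SVP in the gas phase. The blind forecast of 21.0 kcal/mol for the barrier in electronic energy above the complex of the two partners at ωB97M-V/def2-TZVP//B3LYP-D3(BJ)/def2-SVP in the gas phase lies 0.3 kcal/mol under the calculated value and counts as a hit.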